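`C1CCCC[N:4]1Cc1[n+](noc1[O-])-c1ccc(cc1)C.C([CH2:6][Br:5])=C`

Two bonds are at issue in this step, N4-C6 and C6-Br5, and the reaction as drawn is `C1CCCC[N:4]1Cc1[n+](noc1[O-])-c1ccc(cc1)C.C([CH2:6][Br:5])=C>>C=C[CH2:6][N+:4]1(Cc2[n+](-c3ccc(cc3)C)noc2[O-])CCCCC1.[Br-:5]`

N4-C6 forms and C6-Br5 breaks. In the substrate, N4 is a ring atom of a six-membered ring and has three carbon neighbours. In the allyl bromide, C6 is the methylene carbon that bears Br5. In the product, N4 has four carbon neighbours and a formal positive charge, and Br5 stands alone as bromide. The step is an SN2 attack on an alkyl halide by a tertiary amine.

How high is the barrier of this step? Is that height one number, or does it change with the kind of energy and with the zero of the count?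

For the height, barriers count from the separate molecules, as gas-phase electronic energy, unless said otherwise. Energies and structures were obtained with OrbMol v2, a neural network potential. The calculation gives the step a barrier of 17.4 kcal/mol, in electronic energy, above the separate molecules. The path began from one initial conformer.

What becomes of this number in another kind of energy? The menu of kinds here runs straight to free energy, with its soft vibrations treated after Grimme: the entropy of each vibration lies between that of a harmonic oscillator and that of a free rotor, the softer the vibration the nearer to the rotor, while zero-point energy and enthalpy stay harmonic. Free energy (low modes treated after Grimme, 298 K, 1 atm) in place of electronic energy lifts the barrier counted from the isolated molecules by 15.6 kcal/mol. Computed this way, the step has a barrier of 33.0 kcal/mol, in free energy, above the separate molecules.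

From where is the barrier counted? The two reactants offer two zeros: each molecule alone, and the pair held as one minimum. For the pair, the calculation places the step at a barrier of 23.9 kcal/mol, in electronic energy, above the two partners' complex. Put as a gap between the two zeros, from the two partners' complex the electronic barrier is 6.5 kcal/mol higher than from the separated molecules. The free-energy counterpart for the pair is a barrier of 25.0 kcal/mol, in free energy, above the two partners' complex. The potential aims to copy ωB97M-V/def2-TZVPD.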